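Two molecules stand on the left of this scheme, each with a halogen on or next to its reacting carbon: `Cl[C:8]#[N+:2][O-:6].C[C@H](Br)[CH:5]=[O:3]>>C[C@H](Br)[C@H:5]1[O:6][N:2]=[C:8](Cl)[O:3]1`. The step drawn here, read from left to right, is a 1,3-dipolar cycloaddition of a nitrile oxide to a carbonyl group.

The reacting part of the nitrile oxide is a chain of three atoms. C8 carries a chlorine atom and is joined by a triple bond to N2. N2 carries a formal plus charge and is joined by a single bond to O6, which carries a formal minus charge. Chlorine is the one substituent in this molecule, and it stands directly on a reacting atom.

The partner is a three-carbon aldehyde. Its carbonyl group is C5 joined by a double bond to O3, and C5 also bears one hydrogen. The neighbour of C5 is a stereocentre that bears a bromine atom, a hydrogen and a methyl group. That carbon is not a reacting atom, and none of its bonds is among those that change.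

Two bonds form. C8-O3 forms between the carbon end of the nitrile oxide and the oxygen of the carbonyl group. O6-C5 forms between the oxygen end of the nitrile oxide and the carbonyl carbon. In the same step O3-C5 drops to a single bond, and C8-N2, drawn triple on the left, is drawn double on the right.

The product holds a new five-membered ring of two oxygens, one nitrogen and two carbons. In that ring C8 keeps its chlorine, while C5 bears its hydrogen and the bromine-bearing side chain and is now a stereocentre of its own. The product is drawn with no formal charges.

In this class two molecules meet at the saddle point; level, geometries and harmonic frequencies: B3LYP-D3(BJ)/def2-SVP; ideal gases, 298.15 K, 1 atm each; barriers count from the separated molecules. From electronic to Gibbs free energy a barrier adds three changes: zero-point energy, thermal enthalpy, and entropy times minus the temperature. In electronic energy 5.3 kcal/mol, in free energy 20.1 kcal/mol: this reaction's correction comes to +14.8 kcal/mol. The entropy term alone comes to +14.7 kcal/mol: at the saddle point two molecules move as one unit, and free motion has turned into vibration. In the 47 reactions counted for this class the median correction is +13.7 kcal/mol, four in five from +12.7 kcal/mol to +14.8 kcal/mol; here it lies at the upper end of that range. For a further reaction of the class: its electronic barrier plus 13.7 kcal/mol, margin 1.1 kcal/mol: enough in at least four of five counted reactions. This reaction's own sum, 19.0 kcal/mol, misses the computed 20.1 kcal/mol by 1.1 kcal/mol: inside the margin.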